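In the drawn structures of `[CH:8]#[N+:2][S-:6].c1coc([C:7]#[N:3])n1>>c1coc(-[c:7]2[s:6][n:2][cH:8][n:3]2)n1`, one reacting carbon carries a hydrogen and the other carries an oxazole ring. As drawn, from left to right, this step is a 1,3-dipolar cycloaddition of a nitrile sulfide to a nitrile. The left-hand molecule, `[CH:8]#[N+:2][S-:6]`, is a chain of three heavy atoms: C8 bears the hydrogen and is triple-bonded to N2, which carries a positive formal charge, and N2 is singly bonded to S6, which carries a negative formal charge. No group other than that hydrogen stands on this chain, and S6 has N2 as its one neighbour. The right-hand molecule, `[N:3]#[C:7]c1ncco1`, is a five-membered oxazole ring holding one oxygen and one nitrogen, with a cyano group on the ring carbon that lies between those two ring atoms. That cyano group is the reacting part: C7 is the carbon attached to the ring, and N3 is its terminal nitrogen, joined to C7 by a triple bond and bearing no substituent. Beyond N3, the one neighbour of C7 is that ring carbon, whose other neighbours are the ring oxygen and the ring nitrogen. Two bonds form between the molecules: C8-N3 joins the hydrogen-bearing end of the chain to the nitrile nitrogen, and S6-C7 joins the sulfur end to the nitrile carbon. The two triple bonds, C8-N2 and N3-C7, lose bond order, and neither of them breaks. The product `c1coc(-[c:7]2[n:3][cH:8][n:2][s:6]2)n1` holds one new five-membered ring made up of C7, N3, C8, N2 and S6; in it C8 bears the hydrogen, C7 bears the oxazole ring, and the formal charges of the chain are gone. Counted from the separated molecules: electronic energies, gas phase, geometries from B3LYP-D3(BJ)/def2-SVP throughout. At M06-2X/def2-TZVP this step's barrier is 7.1 kcal/mol, at ωB97M-V/def2-TZVP 5.9 kcal/mol: a move by -1.2 kcal/mol. The class's own record, 32 steps computed alike: a median move of -1.7 kcal/mol, eight of ten from -1.9 kcal/mol to -1.0 kcal/mol: this step lies inside that span. In eight of ten or more of these steps the class's median, added to the barrier at M06-2X/def2-TZVP, gave the barrier at ωB97M-V/def2-TZVP to within 0.7 kcal/mol: on a next step of the class computed alike allow for that much. On this step itself 7.1 kcal/mol with the median added gives 5.4 kcal/mol, 0.5 kcal/mol from the 5.9 kcal/mol at ωB97M-V/def2-TZVP: within that allowance; with nothing added the two barriers lie 1.2 kcal/mol apart; this step is one of the 32 steps counted.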